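`c1coc([C@@H:5]([CH3:8])[O:9][CH:4]=[O:6])c1>>c1coc([CH:5]=[CH2:8])c1.[O:9]=[CH:4][OH:6]`

`Fc1ccccc1[C@@H:5]([CH3:8])[O:9][CH:4]=[O:6]>>Fc1ccccc1[CH:5]=[CH2:8].[O:9]=[CH:4][OH:6]`

The two reactions shown share their class: either one, taken from left to right as drawn, is an ester pyrolysis (syn elimination of an acid from a carboxylic or carbonic ester).

The single change between the two structures is the group on C5: a 2-furyl ring in the 2-furyl member, a 2-fluorophenyl ring in the 2-fluorophenyl member. On the left-hand side of each reaction stands one molecule, a formate ester. Its C5 carries the varied group, a hydrogen, the methyl carbon C8 and the ester oxygen O9; O9 is joined to the formyl carbon C4, which bears the carbonyl oxygen O6. On the right-hand side stand two molecules: an alkene with the varied group on C5, and formic acid. In both members H8-O6 forms, while H8-C8 and C5-O9 break. C8-C5 rises to a double bond, O9-C4 rises to a double bond, and C4-O6 drops to a single bond. On each side the varied group is bonded directly to C5, an atom whose bonds change. In the 2-furyl member, C5 is attached to the ring carbon next to the oxygen of a five-membered ring. In the 2-fluorophenyl member, C5 is attached to a carbon of a six-membered ring, and the fluorine stands on the ring carbon next to that one.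

Only the medium changes; the reaction energies stay electronic and at B3LYP-D3(BJ)/def2-SVP; which member has the lower, that is the more negative, reaction energy is said only for differences above 1.0 kcal/mol; the structures of reactants and products were optimised once, in the gas phase, and both media use them; for both members the reaction energy is taken between the separate, relaxed molecules of the two sides, right-hand side less left-hand side. The reaction energies in the gas phase are 17.2 kcal/mol (the 2-furyl member) and 19.6 kcal/mol (the 2-fluorophenyl member): a difference of 2.4 kcal/mol, and the 2-furyl member lies lower. In a conductor-like polarizable continuum model of acetonitrile the 2-furyl member shows a reaction energy of 13.8 kcal/mol, the 2-fluorophenyl member one of 16.1 kcal/mol: the 2-furyl member is lower in reaction energy by 2.3 kcal/mol. Run the 2-fluorophenyl member's reaction forwards and the 2-furyl member's backwards, on paper: the energy of that exchange is the 2-fluorophenyl member's reaction energy less the 2-furyl member's. Putting the conductor-like model of acetonitrile in place of the gas phase shifts the 2-furyl member's reaction energy by -3.4 kcal/mol and the 2-fluorophenyl member's by -3.5 kcal/mol; the difference between the two changes by 0.1 kcal/mol, from +2.4 kcal/mol to +2.3 kcal/mol. For this class the count runs over 156 pairs, which draw on 168 reactions: by size, reaction energies shift by 2.9 kcal/mol in the median and differences change by 0.3 kcal/mol; eight in ten differences change by no more than 0.6 kcal/mol; for the 87 pairs that can be ranked in the gas phase, the ranking in the conductor-like model of acetonitrile is the same in 75, reversed in none and too close to call in 12; this pair is part of that count. In the case of one more pair from this class, estimate the difference in the conductor-like model of acetonitrile by the one in the gas phase; eight times out of ten the two lie within 0.6 kcal/mol; of the 87 ranked pairs the ranking survives in 75; the 0.3 kcal/mol of a difference compares with 2.9 kcal/mol for a reaction energy on its own: at least double; the 0.6 kcal/mol reflects how the differences scatter, not how accurate the continuum model is. This pair: a change of 0.1 kcal/mol in the difference, within the 0.6 kcal/mol that covers eight pairs in ten; in the gas phase as in the conductor-like model of acetonitrile, the lower reaction energy belongs to the 2-furyl member.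

How often such an estimate holds was counted on some computed cases of the class; for further cases it may hold less often.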